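The reactant is an aryl ether: a benzene ring that carries a hydroxymethyl group and, opposite to it, an oxygen bound to a butenyl chain with a trans double bond. The product is a cyclohexadienone with the chain attached next to the carbonyl group. `C/[CH:9]=[CH:3]/[CH2:2][O:6][c:10]1[cH:12][cH:1][c:5](CO)[cH:8][cH:7]1>>C[C@H:9]([CH:3]=[CH2:2])[C@H:12]1[C:10](=[O:6])[CH:7]=[CH:8][C:5](CO)=[CH:1]1` One bond forms, C12-C9, and one bond breaks, O6-C2.

The Wiberg bond orders (IAO basis, at B3LYP-D3(BJ)/def2-SVP) of the bonds that change, each at the reactant end of the path, at the transition state and at the product end: C12-C9 0.00, 0.36, 0.92; O6-C2 0.94, 0.24, 0.00; C10-O6 1.06, 1.48, 1.80; C2-C3 1.02, 1.57, 1.97; C12-C10 1.35, 1.16, 0.96; C3-C9 1.92, 1.37, 1.02; C12-C1 1.47, 1.26, 1.03; C1-C5 1.39, 1.55, 1.77; C5-C8 1.41, 1.24, 1.10; C8-C7 1.43, 1.62, 1.76. O6-C2 joins the ether oxygen to the methylene group of the chain, and C12-C9 joins the ring carbon next to the oxygen-bearing carbon to the methyl-bearing end of the alkene; among the bonds that form or break the one furthest along at the transition state is O6-C2, which breaks, at 74% of its change in bond order; the one least far along is C12-C9, which forms, at 39%. The synchronicity at the transition state is 0.69: it is counted only over the bonds that form or break (C12-C9 and O6-C2), not over those that only change their order, and 1 would mean that all of them have gone through the same share of their change in bond order. The transition state has a single imaginary frequency of 344i cm-1; of the stretching of the two forming and breaking bonds in that mode C12-C9 makes up the largest share, 54%.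

In e, and once more in the order reactant end of the path, transition state, product end, the labelled atoms bear these IAO charges, at B3LYP-D3(BJ)/def2-SVP: C12 -0.17, -0.17, -0.16; C10 0.20, 0.27, 0.35; O6 -0.33, -0.45, -0.41; C2 -0.04, -0.16, -0.29; C3 -0.16, -0.16, -0.11; C9 -0.11, -0.04, -0.07; C1 -0.14, -0.15, -0.12; C5 -0.04, -0.03, -0.03; C8 -0.14, -0.14, -0.11; C7 -0.20, -0.19, -0.19. C2 is the methylene carbon of the chain, which ends as the terminal carbon of a vinyl group, and O6 is the ether oxygen, which ends as the carbonyl oxygen; the two largest shifts toward negative charge among the labelled atoms on the way to the transition state are C2's and O6's: 0.12 e and 0.12 e. Reactant end of the path, transition state, product end: in that order, the sum of the Wiberg orders of the changing bonds that end at one atom: C2 (O6-C2 and C2-C3): 1.96, 1.81, 1.97, the transition state's the lowest of the three; O6 (O6-C2 and C10-O6): 2.00, 1.72, 1.80, the transition state's neither the lowest nor the highest of the three by as much as 0.10. For the passage from the aryl ether to the dienone through a chair-shaped transition state, the calculation gives a barrier of 39.8 kcal/mol in electronic energy above the reactant at its lowest located minimum at ωB97M-V/def2-TZVP//B3LYP-D3(BJ)/def2-SVP in the gas phase.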